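Which groups sit on the reacting atoms of `CCC/[C:5](C)=[S+:2]/[O-:7].C[C:4]#[C:1]c1ncco1>>CCC[C@:5]1(C)[S:2][O:7][C:4](C)=[C:1]1c1ncco1`? C5 carries a propyl chain and a methyl group and is doubly bonded to S2, which bears a formal plus charge; O7, attached to S2, bears a formal minus charge. In the other partner, C4 and C1 are the two ends of a triple bond. C4 carries a methyl group, and C1 carries an oxazole ring, joined through the ring carbon that stands between the ring's nitrogen and oxygen.

Which atoms are joined in the product? Its new ring runs from C5 to S2, O7, C4 and C1, and back to C5. Three of these atoms come from the sulfur partner and two from the alkyne. O7 is joined to the methyl-bearing C4, and C5 is joined to the oxazole-bearing C1. The drawing of the product, `CCC[C@:5]1(C)[S:2][O:7][C:4](C)=[C:1]1c1ncco1`, shows no formal charge on S2 or O7.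

What must happen to the bonds? Two bonds form in this step: C5-C1 and O7-C4. C5-S2 drops to a single bond, and C1-C4 drops to a double bond. C5 then holds four different groups, namely the propyl chain, the methyl group, S2 and C1, and it is drawn as a stereocentre. The oxazole ring stands unchanged on both sides of the arrow.

What shape do the reacting atoms take on the way? At the saddle point they form a ring of five atoms: C5, S2, O7, C4 and C1.

How high is the pass over that saddle point?

Each number in a solvent rests on single points at the gas-phase geometries, in electronic energy at B3LYP-D3(BJ)/def2-SVP, and is set against the gas phase; the barrier is counted from the complex of the two partners; up to 0.5 kcal/mol counts as about the same. For this step the calculation finds a barrier of 21.8 kcal/mol in the gas phase. For acetonitrile, the conductor-like model raises the barrier by 1.8 kcal/mol; SMD raises it by 1.5 kcal/mol. For toluene, the conductor-like model raises the barrier by 0.9 kcal/mol; SMD raises it by 0.6 kcal/mol. Acetonitrile leaves the barrier 0.9 kcal/mol above where toluene leaves it, both in the conductor-like model.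

What happens to the charge on the reacting atoms on the way to the saddle point?

The charges are IAO charges. The labelled atoms are C5, S2 and O7 of the sulfur partner and C4 and C1 of the alkyne; at them C5-C1 and O7-C4 form, C5-S2 drops to a single bond, C1-C4 drops to a double bond, and S2-O7 is drawn as a single bond on both sides. The labelled atoms bear 0.31 e less charge, whatever its sign, at the transition state than at the reactant end of the path. Take 100 steps computed alike whose labelled atoms bear over 0.10 e less charge, signs aside, at the transition state: acetonitrile in the conductor-like model lowers the barrier in 31 of them, leaves it about the same in 35 and raises it in 34; this step is among the 34 with the higher barrier; in SMD acetonitrile raises this step's barrier.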